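The forecaster in this case could see the structures, the bonds that change, the level, the medium and what was asked, and it could see no number of the calculation. The step as drawn is `COC(=O)C[N+:1](=[CH2:6])[O-:7].C[Se][CH:2]=[CH2:8]>>COC(=O)C[N:1]1[CH2:6][CH2:8][C@H:2]([Se]C)[O:7]1`. As drawn, from left to right, this step is a 1,3-dipolar cycloaddition of a nitrone to an alkene. Partner A is `[CH2:6]=[N+:1]([O-:7])CC(=O)OC`, which bears N1, C6 and O7, and partner B is `[CH2:8]=[CH:2][Se]C`, which bears C2 and C8.

The drawing can be read without any computation. In partner A, N1 is doubly bonded to C6, it carries a positive formal charge, and it is singly bonded to O7, which carries a negative formal charge. N1 also bears the methylene group of the methyl ester side chain, and C6 is a bare methylene end. In partner B the methylseleno group stands on C2, and C8 is the terminal methylene carbon. Two bonds form, C6-C8 and O7-C2. C6-N1 and C8-C2 each drop to a single bond. In the product N1, C6, C8, C2 and O7 make up a five-membered ring.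

The forecaster reasoned from the polarisation of the two partners. It thought the methylseleno group would act as a lone-pair donor and raise the electron density at C8. It judged C6 to be the electrophilic end of the dipole. The forecaster thought the ester group on the nitrogen side chain would add slightly to the electrophilic character of C6. From this it expected the alkene to feed the dipole carbon through C8, and it expected a well-developed C6-C8 contact at the transition state. The forecaster reasoned that bonding of O7 to C2 should be delayed at the donor-substituted carbon, so O7-C2 should remain the longer contact of the two.

The height of the barrier was approached by a separate argument. The forecaster judged a dipole with no substituent on its carbon to be unusually reactive, and it judged the alkene to be activated by selenium. It expected a new carbon-carbon bond and a new carbon-oxygen bond to make the step strongly exothermic, and it derived its estimate of the barrier from these points. The forecaster reasoned that such a step should pass through a transition state resembling the reactants, with the ring still unclosed, and it concluded that the transition state should be early.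

We turn now to the calculation. The path runs in one stage, through a saddle point with a single imaginary frequency of 373i cm-1. How far apart do the reacting atoms stand there? The optimised structure has C6-C8 measuring 2.09 Å at the transition state. The forecast of 2.20 Å for C6-C8 is 0.11 Å longer than the calculated value and counts as a hit. At the other end of the ring in the making, the calculation places O7-C2 measuring 2.28 Å. The forecast of 2.40 Å for O7-C2 is 0.12 Å longer than the calculated value and counts as a hit. The closed ring of the product has C6-C8 measuring 1.53 Å at the product end of the path and O7-C2 measuring 1.39 Å. C6-C8 makes up 74% of the stretching of the two forming bonds in the imaginary mode, and O7-C2 makes up 26% of the stretching of the two forming bonds in the imaginary mode.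

How far have the bonds come at the saddle point? Here by bond order is meant the Wiberg bond order in the IAO basis, by charge the IAO charge, at B3LYP-D3(BJ)/def2-SVP. The calculation shows C6-C8 with a bond order of 0.44 at the transition state and O7-C2 with a bond order of 0.28. Among the bonds already present in the partners, it has C6-N1 with a bond order of 1.34, C8-C2 with a bond order of 1.51 and N1-O7 with a bond order of 1.21. C6-C8 has made 44% of its change in bond order, and O7-C2 has made 28% of its change in bond order. The two forming bonds have made 36% of their change in bond order on average. On the look of the transition state, the blind forecast that the transition state would be early holds: the transition state is early.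

Among the frontier orbitals, the gap from the HOMO of partner A to the LUMO of partner B at B3LYP-D3(BJ)/def2-SVP, 6.2 eV, is larger than the gap from the HOMO of partner B to the LUMO of partner A at B3LYP-D3(BJ)/def2-SVP, 4.8 eV. Electron flow between the partners stays on record as well: partner A has taken up 0.05 e of charge at the transition state, and partner B has given up 0.05 e of charge at the transition state.

For the climb itself, energies are given in electronic energy at ωB97M-V/def2-TZVP//B3LYP-D3(BJ)/def2-SVP in the gas phase and a barrier is counted from the separated molecules, unless something else is named. Bending the partners into their geometries at the saddle point has a price, and the electronic distortion energy of partner B at B3LYP-D3(BJ)/def2-SVP in the gas phase, 7.9 kcal/mol, is smaller than that of partner A, 15.0 kcal/mol. The 15.0 kcal/mol of electronic energy to distort partner A, the 7.9 kcal/mol of electronic energy to distort partner B and the electronic interaction energy of -19.7 kcal/mol between them add up to the barrier of 3.2 kcal/mol in electronic energy above the separated molecules at B3LYP-D3(BJ)/def2-SVP in the gas phase. The step as a whole comes with a reaction energy that comes to -38.0 kcal/mol in electronic energy between the separate, relaxed molecules of the two sides at ωB97M-V/def2-TZVP//B3LYP-D3(BJ)/def2-SVP in the gas phase. Going from the gas phase to the SMD (solvation model based on density) continuum model of toluene at B3LYP-D3(BJ)/def2-SVP, in electronic energy, raises the barrier, counted from the separated molecules, by 1.8 kcal/mol. Going from the gas phase to the SMD (solvation model based on density) continuum model of acetonitrile at B3LYP-D3(BJ)/def2-SVP, in electronic energy, raises the barrier, counted from the separated molecules, by 3.3 kcal/mol. With the saddle point and the minima on both sides kept as optimised at B3LYP-D3(BJ)/def2-SVP, the barrier in electronic energy above the separated molecules in the gas phase comes to 3.2 kcal/mol at B3LYP-D3(BJ)/def2-SVP, 8.2 kcal/mol at B3LYP-D3(BJ)/def2-TZVP, 10.4 kcal/mol at M06-2X/def2-TZVP, 6.6 kcal/mol at PBE0-D3(BJ)/def2-TZVP and 9.7 kcal/mol at ωB97M-V/def2-TZVP. The blind forecast of 14.0 kcal/mol for the barrier in electronic energy above the separated molecules at ωB97M-V/def2-TZVP//B3LYP-D3(BJ)/def2-SVP in the gas phase lies 4.3 kcal/mol over the calculated value.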